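I start with what is drawn: `F/[CH:1]=[CH:5]/[CH:4]=[CH2:7].COC(=O)C[CH:2]=[O:9]>>COC(=O)C[C@H:2]1[CH2:7][CH:4]=[CH:5][C@@H:1](F)[O:9]1`. Fluorine sits on C1, and C1 is double-bonded to C5. C5 is joined to C4, and C4 is double-bonded to C7, a bare methylene end. In the second molecule, C2 is double-bonded to O9 and carries one hydrogen. Its other neighbour is a methylene, and the ester group stands on that methylene. The step drawn here, read from left to right, is a hetero-Diels-Alder reaction of a diene with a heterodienophile.

Two bonds form: C7-C2 and C1-O9. C2-O9, C1-C5 and C4-C7 each drop to a single bond. C4-C5 rises to a double bond. At the transition state the reacting atoms form a ring of six atoms, and the shape is endo. Good, the structures are settled.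

Now my questions. How high is the climb to this saddle point? What happens to that number when I change the kind of energy? What happens when I keep the geometries and change the level?

I need a convention. Unless something else is named, an energy here is an electronic energy at ωB97M-V/def2-TZVP on geometries from B3LYP-D3(BJ)/def2-SVP in the gas phase and a barrier is counted from the separated molecules. The calculation assigns the step a barrier that comes to 19.7 kcal/mol in electronic energy above the separated molecules at ωB97M-V/def2-TZVP//B3LYP-D3(BJ)/def2-SVP in the gas phase.

I go through the kinds of energy in turn. Zero-point energy is the vibrational energy a molecule keeps even in its lowest vibrational state. Including it, I have a barrier that comes to 22.2 kcal/mol in electronic energy with zero-point energy above the separated molecules at ωB97M-V/def2-TZVP//B3LYP-D3(BJ)/def2-SVP in the gas phase. For enthalpy, I have a barrier that comes to 21.0 kcal/mol in enthalpy above the separated molecules at ωB97M-V/def2-TZVP//B3LYP-D3(BJ)/def2-SVP in the gas phase. Harmonic free energy comes next, and the step shows a barrier that comes to 35.9 kcal/mol in free energy (harmonic, 1 atm) above the separated molecules at ωB97M-V/def2-TZVP//B3LYP-D3(BJ)/def2-SVP in the gas phase. I treat the low modes after Grimme and write down a barrier that comes to 36.4 kcal/mol in free energy (low modes after Grimme, 1 atm) above the separated molecules at ωB97M-V/def2-TZVP//B3LYP-D3(BJ)/def2-SVP in the gas phase. Now the standard state, with harmonic modes again: here I note a barrier that comes to 34.0 kcal/mol in free energy (harmonic, 1 M) above the separated molecules at ωB97M-V/def2-TZVP//B3LYP-D3(BJ)/def2-SVP in the gas phase. Last, I apply both treatments and reach a barrier that comes to 34.5 kcal/mol in free energy (low modes after Grimme, 1 M) above the separated molecules at ωB97M-V/def2-TZVP//B3LYP-D3(BJ)/def2-SVP in the gas phase.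

Next I freeze the geometries and change the level. One set of structures, the saddle point and the minima on both sides as optimised at B3LYP-D3(BJ)/def2-SVP, gives a barrier in electronic energy above the separated molecules in the gas phase of 14.3 kcal/mol at B3LYP-D3(BJ)/def2-SVP, 13.4 kcal/mol at B3LYP-D3(BJ)/6-31G(d), 18.4 kcal/mol at M06-2X/6-311+G(d,p), 15.3 kcal/mol at PBE0-D3(BJ)/def2-TZVP and 19.7 kcal/mol at ωB97M-V/def2-TZVP. I take the shifts one pair at a time. In electronic energy in the gas phase, the change from B3LYP-D3(BJ)/def2-SVP to B3LYP-D3(BJ)/6-31G(d)//B3LYP-D3(BJ)/def2-SVP moves the barrier, counted from the separated molecules, by 0.9 kcal/mol: the two values count as about the same. On to the next pair. In electronic energy in the gas phase, the change from B3LYP-D3(BJ)/def2-SVP to PBE0-D3(BJ)/def2-TZVP//B3LYP-D3(BJ)/def2-SVP moves the barrier, counted from the separated molecules, by 1.0 kcal/mol: the two values count as about the same. One pair remains. In electronic energy in the gas phase, the change from B3LYP-D3(BJ)/def2-SVP to M06-2X/6-311+G(d,p)//B3LYP-D3(BJ)/def2-SVP raises the barrier, counted from the separated molecules, by 4.1 kcal/mol.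

Where does the step lead? The path ends with a -31.9 kcal/mol reaction energy in electronic energy between the minima at the two ends of the path at B3LYP-D3(BJ)/def2-SVP in the gas phase. The step shows a -35.1 kcal/mol reaction energy in electronic energy between the minima at the two ends of the path at ωB97M-V/def2-TZVP//B3LYP-D3(BJ)/def2-SVP in the gas phase.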